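`Fc1ccc([C@@H:6]2[CH2:3][CH:2]=[N:7]2)cc1>>Fc1ccc(/[CH:6]=[N:7]/[CH:2]=[CH2:3])cc1`

`N#Cc1cccc([C@H:6]2[CH2:3][CH:2]=[N:7]2)c1>>N#Cc1cccc(/[CH:6]=[N:7]/[CH:2]=[CH2:3])c1`

The pair shown is made of two reactions of a single class: each time, from left to right as drawn, a four-electron ring opening of a 1-azetine.

The single change between the two structures is the aryl group on C6: a 4-fluorophenyl group in the 4-fluorophenyl member, a 3-cyanophenyl group in the 3-cyanophenyl member. On the left-hand side of each reaction stands a four-membered ring of three carbons and one nitrogen, with a carbon-nitrogen double bond in the ring. On the right-hand side stands an open chain running C6, N7, C2, C3, with C3 as a methylene end joined to C2 alone. The C3-C6 bond breaks in both reactions. The right-hand side has no bond between atoms that stand unbonded on the left-hand side. C2-N7 drops to a single bond, and C3-C2 and N7-C6 each rise to a double bond. On both sides the aryl group sits directly on C6, an atom whose bonds change. The fluorine and the cyano group stand further off, para and meta respectively to the ring carbon bonded to C6.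

Reaction energies are ranked with their signs, the more negative being the lower, and not ranked at 1.0 kcal/mol or less apart; the four reaction energies are computed at B3LYP-D3(BJ)/def2-SVP for the gas phase; right-hand side less left-hand side, taken between the reactant and the product, each at its lowest located minimum: that is either member's reaction energy; neither kind of energy has structures of its own: structures and harmonic frequencies are those of B3LYP-D3(BJ)/def2-SVP; zero-point correction means adding, for each molecule, the energy that its harmonic vibrations keep at absolute zero. The 4-fluorophenyl member's reaction energy in electronic energy amounts to -16.2 kcal/mol, the 3-cyanophenyl member's to -15.1 kcal/mol; the 4-fluorophenyl member's reaction energy is the lower of the two, by 1.1 kcal/mol. The reaction energies in the zero-point-corrected energy are -17.0 kcal/mol (the 4-fluorophenyl member) and -15.9 kcal/mol (the 3-cyanophenyl member); the difference comes to 1.1 kcal/mol, and the lower value belongs to the 4-fluorophenyl member. The 3-cyanophenyl member's reaction energy less the 4-fluorophenyl member's equals the energy of an exchange on paper, in which the 3-cyanophenyl member's reaction runs forwards and the 4-fluorophenyl member's backwards. The shifts from electronic energy to the zero-point-corrected energy are -0.8 kcal/mol (the 4-fluorophenyl member) and -0.8 kcal/mol (the 3-cyanophenyl member): the difference stays at +1.1 kcal/mol, the same to the tenth. The count for this class covers 313 pairs built from 264 reactions: a pair's difference changes by a median of 0.2 kcal/mol, against 0.9 kcal/mol for a reaction energy alone, both as sizes; in eight pairs out of ten the change is 0.3 kcal/mol or less; ranking is possible in electronic energy for 232 pairs: in the zero-point-corrected energy the ranking comes out the same in 228, opposite in none, too close to call in 4; the pairs counted for the class include this pair. If a pair is a new one of this class, take the difference in the zero-point-corrected energy to be its value in electronic energy: within 0.3 kcal/mol of that value eight times out of ten; the lower member stays the lower in 228 of 232 pairs that can be ranked; for a single reaction energy the median shift is 0.9 kcal/mol: at least twice a difference's 0.2 kcal/mol; agreement between the two settings is counted; the accuracy of the harmonic treatment is a separate matter. In this pair the difference is the same to the tenth at both settings, within the rule's 0.3 kcal/mol; in electronic energy as in the zero-point-corrected energy, the lower reaction energy belongs to the 4-fluorophenyl member.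

How often such an estimate holds was counted on some computed cases of the class; for further cases it may hold less often.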